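`C[C:2]1=[C:5](F)[CH2:8][S:9](=O)(=O)[CH2:1]1>>C[C:2]([C:5](F)=[CH2:8])=[CH2:1].O=[S:9]=O`

`CC(C)(C)[C:5]1=[C:2](C)[CH2:1][S:9](=O)(=O)[CH2:8]1>>CC(C)(C)[C:5]([C:2](C)=[CH2:1])=[CH2:8].O=[S:9]=O`

The two reactions drawn here belong to one class: read from left to right, each is a cheletropic loss of sulfur dioxide from a 3-sulfolene to a diene.

Both reactions start from the same skeleton: a five-membered ring of C1, C2, C5, C8 and S9, with two oxygens on the sulfur, a methyl group on C2 and the ring double bond between C2 and C5. C1 and C8 are the two methylene carbons, one on each side of S9. In the fluoro member and the tert-butyl member, the same two bonds break, C8-S9 and C1-S9. No new bond forms between atoms that were apart. C8-C5 rises to a double bond, C2-C1 rises to a double bond, and C5-C2 drops to a single bond. The ring opens, and S9 leaves with its two oxygens as sulfur dioxide. The other product is an open-chain diene with C1 and C8 as its methylene ends and the methyl group still on C2. One thing differs: C5 carries a fluorine in the fluoro member and a tert-butyl group in the tert-butyl member. That group sits on a carbon that keeps all its neighbours but changes the order of both its ring bonds, and directly next to C8, which loses its bond to sulfur. The group stays on C5 in the diene.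

Electronic energy and the gas phase hold for every barrier here; two barriers that lie 1.0 kcal/mol or less apart count as too close to call; either member's barrier starts from the reactant at its lowest located minimum; the energies at both levels rest on the geometries optimised at B3LYP-D3(BJ)/def2-SVP.

At B3LYP-D3(BJ)/def2-SVP the calculation gives 20.0 kcal/mol for the fluoro member and 22.1 kcal/mol for the tert-butyl member; between the two lies a gap of 2.1 kcal/mol, the fluoro member being the lower.

The fluoro member's barrier stands at 25.7 kcal/mol and the tert-butyl member's at 28.4 kcal/mol at B3LYP-D3(BJ)/def2-TZVP; between the two lies a gap of 2.7 kcal/mol, the fluoro member being the lower.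

The fluoro member's barrier moves by +5.7 kcal/mol from B3LYP-D3(BJ)/def2-SVP to B3LYP-D3(BJ)/def2-TZVP, the tert-butyl member's by +6.3 kcal/mol; taken as the tert-butyl member's barrier less the fluoro member's, the gap is +2.1 kcal/mol at B3LYP-D3(BJ)/def2-SVP and +2.7 kcal/mol at B3LYP-D3(BJ)/def2-TZVP, a move of 0.6 kcal/mol.

For the 397 pairs counted in this class, which 293 reactions make up, 5.1 kcal/mol is the median size of a barrier's move and 0.5 kcal/mol that of a gap's; eight of ten gaps move by 1.2 kcal/mol or less; among the 225 pairs with a called gap at B3LYP-D3(BJ)/def2-SVP the order is the same at B3LYP-D3(BJ)/def2-TZVP for 183, the other way round for none and too close to call for 42; this pair is one of those counted.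

If a further pair of this class is in question, what the gap is at B3LYP-D3(BJ)/def2-SVP serves as the estimate at B3LYP-D3(BJ)/def2-TZVP, and 1.2 kcal/mol is what eight of ten keep within; a barrier by itself moves by 5.1 kcal/mol in the median, at least twice as far as a gap (0.5 kcal/mol); these numbers leave aside how near either level comes to the truth.

For this pair the gap's move is 0.6 kcal/mol: within the 1.2 kcal/mol of eight in ten; and the order stands: the lower barrier is the fluoro member's at B3LYP-D3(BJ)/def2-SVP and at B3LYP-D3(BJ)/def2-TZVP.

How often such an estimate holds was counted on some computed cases of the class; for further cases it may hold less often.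

B3LYP-D3(BJ)/def2-TZVP puts the barriers too low: on the same geometries ωB97M-V/def2-TZVP gives 33.9 kcal/mol for the fluoro member and 36.8 kcal/mol for the tert-butyl member.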